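`C[S@](=O)[CH2:1][CH2:3][O:2][C:6](C)=[O:4]`

Study note to self: the ring of six reacting atoms, H1, C1, C3, O2, C6 and O4, is where the bonds change in `C[S@](=O)[CH2:1][CH2:3][O:2][C:6](C)=[O:4]>>C[C:6]([OH:4])=[O:2].C[S@](=O)[CH:1]=[CH2:3]`. The step drawn here, read from left to right, is an ester pyrolysis (syn elimination of an acid from a carboxylic or carbonic ester). On the left stands one molecule, `C[C:6](=[O:4])[O:2][CH2:3][CH2:1][S@](C)=O`, an acetate ester with a methyl sulfoxide group on its two-carbon alkyl chain. On the right stand two: acetic acid, `C[C:6](=[O:2])[OH:4]`, and the vinyl sulfoxide `[CH2:3]=[CH:1][S@](C)=O`. The sulfinyl group sits on C1, the carbon that gives up H1. C3 is the methylene carbon holding the ester oxygen O2. C6 is the carbonyl carbon of the acetate, and O4 is its carbonyl oxygen. On the product side, H1-O4 is the new bond, while H1-C1 and C3-O2 are gone. C1-C3 rises to a double bond, the vinyl group of the sulfoxide. O2-C6 rises to a double bond, the carbonyl of the acid, and C6-O4 drops to a single bond, with O4 as the hydroxyl oxygen. Energies, geometries and harmonic frequencies alike come from B3LYP-D3(BJ)/def2-SVP, gas phase; the two reaction energies told here are taken between the separate, relaxed molecules of the two sides, as the product side's energy less the reactant side's; the class is one in which one molecule becomes two. The correction of this step is -3.5 kcal/mol: its reaction energy is 22.1 kcal/mol in electronic energy and 18.6 kcal/mol with zero-point energy. Zero-point energy is what vibrations hold even at absolute zero; one molecule ends as two, so some vibrations have turned into free motion, and the product side holds less zero-point energy. Class aside, over 8,144 computed steps in which one molecule becomes two, none larger than 24 non-hydrogen atoms, -3.8 kcal/mol is the median correction, and from -5.0 kcal/mol to -2.4 kcal/mol lie four in five; for a step whose class is not counted, that gives: electronic reaction energy less 3.8 kcal/mol, margin 1.4 kcal/mol. Counting this class alone, 226 steps give a median correction of -3.0 kcal/mol, four in five between -3.5 kcal/mol and -2.4 kcal/mol; this step lies at the lower end of that range. The reaction energy with zero-point energy of a further step of this class is estimated by its electronic reaction energy less 3.0 kcal/mol, the margin being 0.6 kcal/mol (how far that range reaches from its median); it is the correction's spread that the margin measures: how accurate the reaction energy is at this level is another matter. This step by the coarser rule: 18.3 kcal/mol, against 18.6 kcal/mol from the calculation, a gap of 0.3 kcal/mol, inside that rule's margin of 1.4 kcal/mol. The class's rule, worked likewise: 22.1 kcal/mol less 3.0 kcal/mol gives 19.1 kcal/mol, 0.5 kcal/mol from the computed 18.6 kcal/mol, inside the class's margin of 0.6 kcal/mol; on this step the rule by the count of molecules is the closer of the two.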